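What could the forecaster see, and what was hidden from it? It saw two drawn molecules and the product, the list of bonds that change, and the question. It saw no energy, no length and no bond order. To fix the names: partner A is `[CH2:9]=[C:4]=O`, which bears C4 and C9, and partner B is `[CH2:8]=[CH:6]OCC`, which bears C6 and C8. The product `CCO[CH:6]1[CH2:9][C:4](=O)[CH2:8]1` is a four-membered ring that carries a carbonyl group and an ethoxy group. Reading the drawings, C4-C8 forms and C9-C6 forms. C4 is the middle carbon of partner A and C9 its methylene end. C8 is the methylene end of partner B, and C6 is the carbon that bears the ethoxy group.

From these drawings the forecaster reasoned toward four answers. It reasoned that the ethoxy group should push electron density onto C8, and that C4 should be the electrophilic centre. The forecaster concluded that the contact between C4 and C8 would do the main work at the saddle point. It expected the contact between C9 and C6 to trail and to stay long, since positive character at C6 was thought to be steadied by the ethoxy oxygen. The forecaster argued that the reaction should release much energy, trading two pi bonds for two sigma bonds, so that the transition state would lie on the reactant side. On the same grounds it expected C4-C8 to be only partly made there. The forecaster judged that both partners should be willing reactants, so that the barrier would be low for a cycloaddition.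

What has to be known first? The geometry of the saddle point, one bond at a time. What is the distance between the methylene end of partner A and the ethoxy-bearing carbon? The optimised structure has C9-C6 measuring 2.63 Å at the transition state, to be set beside C9-C6 measuring 1.56 Å at the product end of the path. On this distance, the blind forecast of 2.55 Å for C9-C6 at the transition state is 0.08 Å shorter than the calculated value and counts as a hit.

And the other new bond, how close are its atoms? Here the calculation finds C4-C8 measuring 1.71 Å, against C4-C8 measuring 1.53 Å at the product end of the path. The blind forecast of 1.95 Å for C4-C8 at the transition state is 0.24 Å longer than the calculated value.

A length alone does not say how much bonding there is. A definition is needed before that question can be asked: by bond order is meant the Wiberg bond order in the IAO basis, by charge the IAO charge, at B3LYP-D3(BJ)/def2-SVP. With that settled, the saddle point shows a C4-C8 bond order of 0.67 at the transition state and a C9-C6 bond order of 0.23. How far is each bond along its own way? In the calculation C4-C8 has made 69% of its change in bond order, while C9-C6 has made 24% of its change in bond order. The two old double bonds can be asked about as well: the computed values are a C9-C4 bond order of 1.44 and a C8-C6 bond order of 1.23. Does charge pass between the two molecules? It does: partner A has taken up 0.36 e of charge at the transition state. Where, then, does the saddle point stand on the way from reactants to product? One more figure belongs to that question: the two forming bonds have made 46% of their change in bond order on average at the transition state. As for the position, the blind forecast that the transition state would be early does not hold: the transition state is central.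

Now the energies, which need a convention before any of them is named: energies are given in electronic energy at ωB97X-D/def2-TZVP//B3LYP-D3(BJ)/def2-SVP in the gas phase, unless something else is named, and a barrier is counted from the separated molecules. What does it cost to bend each molecule into the shape it has at the saddle point? Partner A needs 31.9 kcal/mol of electronic energy to distort partner A into its transition-state shape at B3LYP-D3(BJ)/def2-SVP in the gas phase. Partner B needs 15.1 kcal/mol of electronic energy to distort partner B into its transition-state shape at B3LYP-D3(BJ)/def2-SVP in the gas phase. What do the bent partners get back from each other? The calculation returns an electronic interaction energy of -30.0 kcal/mol between the two distorted partners at the transition state at B3LYP-D3(BJ)/def2-SVP in the gas phase. Where does the product lie? The whole step comes with a -23.3 kcal/mol reaction energy in electronic energy between the separate, relaxed molecules of the two sides at ωB97X-D/def2-TZVP//B3LYP-D3(BJ)/def2-SVP in the gas phase. How high is the climb itself? At the level of the geometry there is a barrier in electronic energy above the separated molecules at B3LYP-D3(BJ)/def2-SVP in the gas phase that comes to 16.9 kcal/mol. Beside it stands a barrier in electronic energy above the separated molecules at ωB97X-D/def2-TZVP//B3LYP-D3(BJ)/def2-SVP in the gas phase that comes to 21.8 kcal/mol. Set against this number, the blind forecast of 13.0 kcal/mol for the barrier in electronic energy above the separated molecules at ωB97X-D/def2-TZVP//B3LYP-D3(BJ)/def2-SVP in the gas phase lies 8.8 kcal/mol under the calculated value.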